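The bonds to be made and broken are read from the labelled reaction `O=c1o[c:2](-c2ccccc2)[cH:5][cH:9][cH:7]1.CS[C:3]#[CH:8]>>CS[C:3]1=[CH:8][C@@:2]2(c3ccccc3)OC(=O)[C@@H:7]1[CH:9]=[CH:5]2`. As drawn, from left to right, this step is a Diels-Alder reaction of a 2-pyrone with an alkyne. Two bonds form, C7-C3 and C2-C8, each joining a carbon of the pyrone to a carbon of the alkyne, and no bond of the drawing breaks outright. The left side holds two molecules. The pyrone is a six-membered ring of five carbons and one oxygen, and the carbon next to that ring oxygen carries a carbonyl oxygen. Within this ring, C2 stands on the other side of the ring oxygen and carries a phenyl group, C7 stands beside the carbonyl carbon and carries a hydrogen, and C5 and C9 lie between them with one hydrogen each. In the alkyne, C3 carries a methylthio group through its sulfur and C8 carries a hydrogen. The new bond C7-C3 thus links the pyrone carbon beside the carbonyl to the alkyne carbon bearing sulfur, and C2-C8 links the phenyl-bearing carbon to the terminal alkyne carbon. C5-C2 drops to a single bond, and so does C7-C9, while C9-C5 rises to a double bond. C3-C8, a triple bond in the alkyne, is a double bond in the product. The right side is one bicyclic molecule with C2 and C7 as its bridgeheads, and three bridges connect them: C8 and C3, C5 and C9, and the ring oxygen with the carbonyl carbon. C2 bears the phenyl group, the ring oxygen, C5 and C8; C7 bears its hydrogen, the carbonyl carbon, C3 and C9. Both are stereocentres, with the configuration drawn. Each reaction energy is taken between the separate, relaxed molecules of the two sides; one set of geometries, optimised at B3LYP-D3(BJ)/def2-SVP, serves both levels; the comparison is of electronic energies in the gas phase. For this step the calculation gives a reaction energy of -32.8 kcal/mol at B3LYP-D3(BJ)/def2-SVP and of -26.4 kcal/mol at B3LYP-D3(BJ)/def2-TZVP: a shift of +6.4 kcal/mol. Over 389 counted steps of this class, the median shift is +7.0 kcal/mol, with eight of ten between +6.3 kcal/mol and +8.0 kcal/mol; this step, one of those counted, lies inside that span. For a further step in this class, its reaction energy at B3LYP-D3(BJ)/def2-SVP plus 7.0 kcal/mol stands for the one at B3LYP-D3(BJ)/def2-TZVP, usually to within 1.0 kcal/mol, that span's farthest reach from its median; such a margin covers the move from one level to the other and says nothing of the error left at the second. This step by the rule: -32.8 kcal/mol plus 7.0 kcal/mol comes to -25.8 kcal/mol; the calculation at B3LYP-D3(BJ)/def2-TZVP has -26.4 kcal/mol; the two values lie 0.6 kcal/mol apart, inside the margin.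

How often such an estimate holds was counted on some computed cases of the class; for further cases it may hold less often.

With the geometries unchanged, a better level, ωB97M-V/def2-TZVP, gives this step a reaction energy of -36.6 kcal/mol.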